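`c1ccc(O[C:5](=[CH2:2])[CH2:9][S:6][C:7]#[N:8])cc1`

I start with what is drawn. C5 carries a phenoxy group through oxygen. C5 also has a double bond to C2, a methylene end. Its third neighbour is C9, a second methylene carbon. C9 holds S6. S6 holds the cyano group, with C7 triple-bonded to N8. So the reacting chain runs C2, C5, C9, S6, C7, N8. I count six atoms.

I write the step down: `c1ccc(O[C:5](=[CH2:2])[CH2:9][S:6][C:7]#[N:8])cc1>>c1ccc(O[C:5]([CH2:2][N:8]=[C:7]=[S:6])=[CH2:9])cc1`

As drawn, from left to right, this step is a [3,3]-sigmatropic rearrangement of an allylic cyanate or thiocyanate to an isocyanate or isothiocyanate.

Now I read off the bonds. N8-C2 forms. S6-C9 breaks. C9-C5 rises to a double bond. C5-C2 drops to a single bond. C7-S6 rises to a double bond. N8-C7 drops to a double bond. That is my map, and I commit to it.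

What should happen? The forecaster reasoned that a weak sulfur-carbon bond and a triple bond would give way to stronger bonds. It concluded that the step should release energy and that the transition state should lie early. The forecaster expected thiocyanate to be a good leaving group. It reasoned that the sulfur-carbon bond would stretch well ahead of the new nitrogen-carbon bond. The forecaster pictured one concerted stage through one transition state. It judged that such a shift should be facile. The forecaster thought the phenoxy oxygen should lower the barrier somewhat.

Now I turn to the calculation. Unless something else is named, an energy here is an electronic energy at B3LYP-D3(BJ)/def2-SVP in the gas phase and a barrier is counted from the minimum at the reactant end of the path. Bond orders are Wiberg bond orders in the IAO basis.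

I look at N8-C2 and S6-C9. Once 26% of the stretch of the path in which the bonds change lies behind, the electronic energy at B3LYP-D3(BJ)/def2-SVP in the gas phase has come to 16.6 kcal/mol above the minimum at the reactant end of the path; N8-C2 measures 2.47 Å (bond order 0.11), S6-C9 measures 2.33 Å (0.60).

Where does the transition state lie? The transition state is reached at 49% of the stretch of the path in which the bonds change. For its position, the blind forecast that the transition state would be early does not hold: the two forming and breaking bonds have made 51% of their change in bond order at the transition state, on average: by that measure (under 40% early, over 60% late) it is central; where it lies on the way, in per cent of the stretch, is another measure.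

Do the two bonds change together or one after the other? S6-C9 has made half of its change by 36% of the stretch of the path in which the bonds change. N8-C2 has made half of its change by 58% of that stretch. The blind forecast that S6-C9 would change before N8-C2 along the path holds: along the path S6-C9 changes before N8-C2.

How high is the barrier? The calculation gives a 30.4 kcal/mol barrier in electronic energy above the minimum at the reactant end of the path at ωB97M-V/def2-TZVP//B3LYP-D3(BJ)/def2-SVP in the gas phase. The path itself has a 21.4 kcal/mol barrier in electronic energy above the minimum at the reactant end of the path at B3LYP-D3(BJ)/def2-SVP in the gas phase. The blind forecast of 24.0 kcal/mol for the barrier in electronic energy above the minimum at the reactant end of the path at B3LYP-D3(BJ)/def2-SVP in the gas phase lies 2.6 kcal/mol over the calculated value.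

Then I return to N8-C2 and S6-C9. Once 75% of the stretch of the path in which the bonds change lies behind, the electronic energy at B3LYP-D3(BJ)/def2-SVP in the gas phase has come to 10.7 kcal/mol above the minimum at the reactant end of the path; N8-C2 measures 1.62 Å (bond order 0.81), S6-C9 measures 2.84 Å (0.07).

At 75% of that stretch the path is not yet at its end: the energy there lies 22.0 kcal/mol above the minimum at the product end of the path. The step has a -11.3 kcal/mol reaction energy in electronic energy between the minima at the two ends of the path at B3LYP-D3(BJ)/def2-SVP in the gas phase.

How many stages does the path have? The blind forecast that the path would run in one stage holds: the path runs in one stage. With the geometries unchanged, a better level, ωB97M-V/def2-TZVP, gives this step a reaction energy of -2.8 kcal/mol.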